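The bonds to be made in `CC(=O)[C:6]#[N+:1][O-:3].CO[C:5]#[CH:8]>>CO[c:5]1[o:3][n:1][c:6](C(C)=O)[cH:8]1` are C6-C8 and O3-C5. The step drawn here, read from left to right, is a 1,3-dipolar cycloaddition of a nitrile oxide to an alkyne.

What are the two molecules on the left? `CC(=O)[C:6]#[N+:1][O-:3]` is a nitrile oxide whose carbon, C6, carries an acetyl group. C6 is triple-bonded to N1, which bears the formal positive charge, and O3, bonded to N1, bears the formal negative charge. `[CH:8]#[C:5]OC` is methoxyacetylene: a triple bond joins C5 and C8, C5 carries the methoxy group, and C8 carries one hydrogen.

What stands on the right? `CO[c:5]1[cH:8][c:6](C(C)=O)[n:1][o:3]1` is one neutral molecule, an isoxazole, whose five-membered ring runs O3, N1, C6, C8, C5 and back to O3.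

Which ends of the two molecules meet? The carbon with the acetyl group meets the alkyne carbon that carries hydrogen, and the oxygen meets the alkyne carbon that carries the methoxy group.

And what is gone on the product side? Both triple bonds are gone, and C6 with N1 and C5 with C8 are joined by ring bonds instead. The two formal charges are gone as well. No atom leaves its partner, and no link between two atoms breaks.

The energies are electronic, in the gas phase; both levels are run on one set of geometries, from B3LYP-D3(BJ)/def2-SVP; by reaction energy is meant the difference between the separate, relaxed molecules of the two sides. This step's reaction energy reads -93.9 kcal/mol at B3LYP-D3(BJ)/def2-SVP and -99.2 kcal/mol at ωB97M-V/def2-TZVP, a shift of -5.3 kcal/mol. For this class (231 counted steps), the shift has a median of -3.5 kcal/mol, eight of ten from -4.5 kcal/mol to -2.6 kcal/mol; this step is among those counted and lies under that span. On a further step of the class, take 3.5 kcal/mol off its reaction energy at B3LYP-D3(BJ)/def2-SVP to estimate the one at ωB97M-V/def2-TZVP, give or take 1.0 kcal/mol (how far the span above reaches from its median); that margin is on the change of level alone. Applied to this step, the rule turns -93.9 kcal/mol into -97.4 kcal/mol (less 3.5 kcal/mol); at ωB97M-V/def2-TZVP the calculation gives -99.2 kcal/mol; 1.8 kcal/mol apart, outside the margin.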